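Start with the structure, `CO[CH:9]([CH:3]=O)[CH2:5][NH:8]N`. C9 carries a methoxy group, the aldehyde carbon C3 and the methylene carbon C5. C5 is bonded to N8, the inner nitrogen of a hydrazine unit, which still has a terminal amino group on it. The products are `CO[CH:9]=[CH2:5]` and `N[NH:8][CH:3]=O`: a methyl vinyl ether and a formyl hydrazine.

Reading the two sides against each other, the formyl group changes its partner. N8-C3 forms, while C9-C3 breaks and C5-N8 breaks. What is left of the carbon chain is C9 and C5, and C9-C5 rises to a double bond. At the saddle point the reacting atoms C3, C9, C5 and N8 form a ring of four atoms.

The saddle point and the minima on either side of it were optimised at B3LYP-D3(BJ)/def2-SVP, and every other level was applied as a single point on those structures. How high is the barrier for this fragmentation, and what does the choice of level do to the number?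

One convention is needed before any energy appears: barriers are counted from the minimum at the reactant end of the path; unless something else is named they are given in electronic energy, in the gas phase, at B3LYP-D3(BJ)/def2-SVP.

The shifts are the place to begin, with the same basis set and the dispersion term taken away. Set against B3LYP-D3(BJ)/def2-SVP, B3LYP/def2-SVP//B3LYP-D3(BJ)/def2-SVP moves the barrier, counted from the minimum at the reactant end of the path, by 0.2 kcal/mol, which counts as about the same, both in electronic energy in the gas phase. Next is a different level altogether. Set against B3LYP-D3(BJ)/def2-SVP, M06-2X/def2-TZVP//B3LYP-D3(BJ)/def2-SVP raises the barrier, counted from the minimum at the reactant end of the path, by 4.2 kcal/mol, both in electronic energy in the gas phase. The remaining level is treated likewise. Set against B3LYP-D3(BJ)/def2-SVP, ωB97M-V/def2-TZVP//B3LYP-D3(BJ)/def2-SVP raises the barrier, counted from the minimum at the reactant end of the path, by 4.2 kcal/mol, both in electronic energy in the gas phase.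

Now the barriers themselves, in that order of levels. With the saddle point and the minima on both sides kept as optimised at B3LYP-D3(BJ)/def2-SVP, the barrier in electronic energy above the minimum at the reactant end of the path in the gas phase comes to 56.1 kcal/mol at B3LYP-D3(BJ)/def2-SVP, 56.3 kcal/mol at B3LYP/def2-SVP, 60.3 kcal/mol at M06-2X/def2-TZVP and 60.3 kcal/mol at ωB97M-V/def2-TZVP.

What does the step give back once the two fragments have parted? At the level of the geometry the calculation finds a reaction energy of -13.3 kcal/mol in electronic energy between the minima at the two ends of the path at B3LYP-D3(BJ)/def2-SVP in the gas phase. Leaving out the dispersion term gives a reaction energy of -15.1 kcal/mol in electronic energy between the minima at the two ends of the path at B3LYP/def2-SVP//B3LYP-D3(BJ)/def2-SVP in the gas phase. The third level yields a reaction energy of -11.8 kcal/mol in electronic energy between the minima at the two ends of the path at M06-2X/def2-TZVP//B3LYP-D3(BJ)/def2-SVP in the gas phase. The fourth comes out with a reaction energy of -11.5 kcal/mol in electronic energy between the minima at the two ends of the path at ωB97M-V/def2-TZVP//B3LYP-D3(BJ)/def2-SVP in the gas phase.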